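Start with the drawing in front of you: `O=[N+]([O-])c1ccc([N:2]=[N+:8]=[N-:5])cc1.FC(F)C[C:6]#[CH:4]>>O=[N+]([O-])c1ccc(-[n:2]2[n:8][n:5][c:6](CC(F)F)[cH:4]2)cc1`. What sits on the reacting atoms? N2 carries a benzene ring with a nitro group at the para position, N8 stands in the middle of the azide chain, and N5 stands at its free end. On the other molecule, C6 bears the difluoroethyl chain and C4 bears only a hydrogen. Partner A is `[N-:5]=[N+:8]=[N:2]c1ccc([N+](=O)[O-])cc1`, which bears N2, N5 and N8, and partner B is `[CH:4]#[C:6]CC(F)F`, which bears C4 and C6. As drawn, from left to right, this step is a 1,3-dipolar cycloaddition of an azide to an alkyne.

Which bonds have to form? You need N2-C4 and N5-C6. Count the ring in the product and you get five atoms, three nitrogens and two carbons.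

Now, what would you say from the structures alone? The forecaster reasoned that the difluoroethyl chain on C6 would push the barrier up a little. It reasoned that counting from the complex of the two partners would remove part of the cost of bringing them together. The forecaster argued that the terminal carbon C4 should meet the least interference and carry the larger orbital coefficient. The forecaster expected N5-C6, on the internal carbon with its chain, to be the longer bond and N2-C4 the shorter. That would leave N2-C4 further along in bond order at the transition state.

Now go to the saddle point of the calculation. How long are the two forming bonds there? The optimised structure has N2-C4 at 2.23 Å and N5-C6 at 2.14 Å at the transition state. The forecast of 2.18 Å for N2-C4 turned out 0.05 Å too short, which counts as a hit. The forecast of 2.30 Å for N5-C6 turned out 0.16 Å too long. For scale, you can hold these against N2-C4 measuring 1.37 Å at the product end of the path and N5-C6 measuring 1.37 Å.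

How far has each bond come? Here by bond order is meant the Wiberg bond order in the IAO basis, by charge the IAO charge, at B3LYP-D3(BJ)/def2-SVP. The saddle point carries a bond order of 0.26 for N2-C4 at the transition state and a bond order of 0.31 for N5-C6. N2-C4 has made 21% of its change in bond order, and N5-C6 has made 24% of its change in bond order. On the balance between the two forming bonds, the blind forecast that N2-C4 would be further along than N5-C6 at the transition state does not hold: N5-C6 and N2-C4 are about equally far along at the transition state. You can put that in one number, a synchronicity of 0.95 at the transition state. And the bonds that were already there? You find a bond order of 2.10 for N8-N5 at the transition state and a bond order of 2.53 for C4-C6.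

Where does this place the saddle point along the path? This is an early transition state, and the path runs in one stage.

Which partner gives electrons? Partner B has given up 0.07 e of charge at the transition state, and partner A has taken up 0.07 e of charge at the transition state. Among the frontier orbitals, the gap from the HOMO of partner B to the LUMO of partner A at B3LYP-D3(BJ)/def2-SVP, 5.0 eV, is smaller than the gap from the HOMO of partner A to the LUMO of partner B at B3LYP-D3(BJ)/def2-SVP, 7.8 eV.

How high is the climb, then? Note the convention: energies are given in free energy (harmonic, 1 atm) at ωB97M-V/def2-TZVP//B3LYP-D3(BJ)/def2-SVP in the gas phase and a barrier is counted from the complex of the two partners, unless something else is named. The calculation arrives at a 25.0 kcal/mol barrier at ωB97M-V/def2-TZVP//B3LYP-D3(BJ)/def2-SVP in the gas phase, in free energy (harmonic, 1 atm), above the complex of the two partners. The blind forecast of 29.0 kcal/mol for the barrier in free energy (harmonic, 1 atm) above the complex of the two partners at ωB97M-V/def2-TZVP//B3LYP-D3(BJ)/def2-SVP in the gas phase turned out 4.0 kcal/mol too high.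

Where does the step end? You arrive at `O=[N+]([O-])c1ccc(-n2cc(CC(F)F)nn2)cc1`, with a -60.6 kcal/mol reaction energy at ωB97M-V/def2-TZVP//B3LYP-D3(BJ)/def2-SVP in the gas phase, in free energy (harmonic, 1 atm), between the minima at the two ends of the path.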